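We have a chain on the board: a methyl group on a nitrogen that also carries a hydroxyl group, then an N-H nitrogen, then a methylene carbon that ends in an amino group.

`N[CH2:4][NH:5][N:9](O)[CH3:6]>>[H]/[N:5]=[CH:4]/N.O[N:9]=[CH2:6].[H][H]`

Three molecules leave it: an amidine, an oxime of formaldehyde and dihydrogen. As drawn, C4-H4 breaks, C6-H6 breaks, N9-N5 breaks, and H4-H6 forms. The reacting atoms close a ring of six at the transition state. For the far side of the path, at the product end of the path the product molecules lie side by side in one complex.

The Wiberg bond orders (IAO basis, at B3LYP-D3(BJ)/def2-SVP) of the bonds that change, each at the reactant end of the path, at the transition state and at the product end: H4-H6 0.00, 0.34, 0.99; C4-H4 0.93, 0.45, 0.00; N9-N5 1.05, 0.36, 0.00; C6-H6 0.94, 0.54, 0.00; C4-N5 0.99, 1.45, 1.72; C6-N9 1.00, 1.38, 1.87.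

The nitrogen-nitrogen bond joins the hydroxylamine nitrogen to the N-H nitrogen in the middle of the chain, and the two hydrogens come from the methyl and the methylene carbon; among the bonds that form or break the one furthest along at the transition state is N9-N5, which breaks, at 66% of its change in bond order; the one least far along is H4-H6, which forms, at 35%.

A synchronicity of 1 would mean that the bonds that form or break (H4-H6, C4-H4, N9-N5 and C6-H6) have all gone through the same share of their change in bond order at the transition state; it is 0.87, and the bonds that only change their order are not counted in it.

In e, and once more in the order reactant end of the path, transition state, product end, the named atoms bear these IAO charges, at B3LYP-D3(BJ)/def2-SVP: H4 0.13, 0.05, 0.00; C4 -0.04, 0.06, 0.16; N5 -0.30, -0.46, -0.50; N9 -0.02, -0.08, -0.07; C6 -0.27, -0.23, -0.18; H6 0.13, 0.09, -0.01.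

N5 is the N-H nitrogen of the chain, with the methylene carbon C4 on one side and the hydroxyl-bearing N9 on the other, and on the way to the transition state N5 has become more negative by 0.16 e: the largest such shift among the named atoms.

Reactant end of the path, transition state, product end: in that order, the sum of the Wiberg orders of the changing bonds that end at one atom: N5 (N9-N5 and C4-N5): 2.04, 1.81, 1.72, the transition state's neither the lowest nor the highest of the three by as much as 0.10.

For this splitting of the chain into three molecules through the ring of six reacting atoms, the calculation gives a barrier of 73.5 kcal/mol in electronic energy above the minimum at the reactant end of the path at ωB97M-V/def2-TZVP//B3LYP-D3(BJ)/def2-SVP in the gas phase.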